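`NC[C:1](O[CH2:8][CH2:3][OH:4])=[O:7]`

Which bonds have to be made and broken among C1, C3, C8, O4, O7 and H4 in the step `NC[C:1](O[CH2:8][CH2:3][OH:4])=[O:7]>>NC[C:1]1([OH:7])O[CH2:8]1.[O:4]=[CH2:3]`? Sorted by what happens to the bonds, this step stands with steps that start from one molecule, from two public data sets, recomputed alike, in which likewise a carbon-carbon bond forms, a hydrogen-oxygen bond forms, a carbon-carbon bond breaks, a hydrogen-oxygen bond breaks, a carbon-oxygen single bond becomes a double bond and a carbon-oxygen double bond becomes a single bond. Membership goes by the changing bonds and by which of them share an atom, not by what else the molecule bears; the largest member has 10 non-hydrogen atoms.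

What is the starting molecule? It is an ester. The carbonyl carbon C1 carries the double bond to O7, the ester oxygen and an aminomethyl group. The ester oxygen leads on to a two-carbon chain: C8, a methylene group on that oxygen, and C3, a methylene group that bears the hydroxyl group, O4 with H4.

Which bonds change at these atoms? C8-C1 forms, a new carbon-carbon bond between the chain and the carbonyl carbon, and C8-C3 breaks, which severs the chain. O4-H4 breaks and O7-H4 forms, carrying H4 from the hydroxyl oxygen to the carbonyl oxygen.

What comes out? Two molecules. C3-O4 rises to a double bond, and C3 leaves with O4 as formaldehyde. C1-O7 drops to a single bond; C1 now bears a hydroxyl group, and with C8 and the former ester oxygen it stands in a new three-membered ring.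

What shape do the reacting atoms take at the saddle point? There they form a ring of six atoms.

Barriers from the minimum at the reactant end of the path, in electronic energy, in the gas phase, on geometries optimised at B3LYP-D3(BJ)/def2-SVP. Between B3LYP/def2-SVP and B3LYP-D3(BJ)/def2-SVP this step's barrier moves by -1.9 kcal/mol: from 77.0 kcal/mol to 75.1 kcal/mol. In its class, 178 steps computed alike, the same change comes to -0.9 kcal/mol in the median and to between -1.9 kcal/mol and 0.0 kcal/mol in eight of ten: this step lies at the lower edge of that span. The allowance, 1.0 kcal/mol, is larger than the class's median move, -0.9 kcal/mol: on a next step of this class computed alike expect the barrier at B3LYP-D3(BJ)/def2-SVP within 1.0 kcal/mol of the barrier at B3LYP/def2-SVP with the median added, as in eight of ten or more of these steps; on a single step the median may bring the sum nearer or take it further off. 1.9 kcal/mol is this step's miss with nothing added, 1.0 kcal/mol its miss with the median added (77.0 kcal/mol gives 76.1 kcal/mol, against 75.1 kcal/mol at B3LYP-D3(BJ)/def2-SVP); the second is within the allowance. The 178 steps counted include this step.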